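This case is best read from the reactant end of the path, where two partners stand, `c1ccc([C:6]#[N+:3][S-:7])cc1` and `COC[C:8]#[CH:1]`. The step as drawn is `c1ccc([C:6]#[N+:3][S-:7])cc1.COC[C:8]#[CH:1]>>COC[c:8]1[s:7][n:3][c:6](-c2ccccc2)[cH:1]1`. The step drawn here, read from left to right, is a 1,3-dipolar cycloaddition of a nitrile sulfide to an alkyne.

In the nitrile sulfide a phenyl ring is attached to C6, C6 is drawn with a triple bond to N3, and the chain ends at S7; N3 carries a formal positive charge and S7 a formal negative one. In the alkyne, C1 bears a hydrogen and C8 bears the methoxymethyl group, with a triple bond between the two carbons. At this end the drawing shows no bond between C6 and C1 and none between S7 and C8.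

The product `COC[c:8]1[cH:1][c:6](-c2ccccc2)[n:3][s:7]1` has a five-membered ring of three carbons, one nitrogen and one sulfur. Reading the labels across the arrow, C6-C1 forms and S7-C8 forms, and these two new bonds join the ends of the chain C6, N3, S7 to the two alkyne carbons. C6-N3 and C1-C8, each drawn triple in the reactants, both stand in the ring on the product side. The phenyl ring stays on C6, the hydrogen on C1 and the methoxymethyl group on C8.

The path runs in one stage. The setting, unless another is named: electronic energy, B3LYP-D3(BJ)/def2-SVP, the gas phase, with a barrier measured from the complex of the two partners. Charges are IAO charges and bond orders are Wiberg bond orders in the IAO basis.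

Where on this path does the transition state lie? The transition state is reached at 22% of the stretch of the path in which the bonds change. How far have the two forming bonds come there, measured by bond order? At the transition state the two forming bonds stand, on average, at 18% of their change in bond order; under 40% counts as early and over 60% as late, so it is early; the per cent of the stretch measures something else, the place on the way. How high is the barrier? The calculation gives a barrier of 14.7 kcal/mol at B3LYP-D3(BJ)/def2-SVP in the gas phase, in electronic energy, above the complex of the two partners. Beside it stands a barrier of 16.2 kcal/mol at ωB97M-V/def2-TZVP//B3LYP-D3(BJ)/def2-SVP in the gas phase, in electronic energy, above the complex of the two partners.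

Look next at C6 with C1 and at S7 with C8. At 25% of the stretch of the path in which the bonds change, the electronic energy at B3LYP-D3(BJ)/def2-SVP in the gas phase is 14.6 kcal/mol above the complex of the two partners, with C6-C1 at 2.22 Å (bond order 0.29), S7-C8 at 2.76 Å (0.23).

Return to the pairs C6 with C1 and S7 with C8 at a place near the close of the stretch: at 98% of that stretch the energy is -56.3 kcal/mol, with C6-C1 at 1.47 Å (bond order 1.18), S7-C8 at 1.87 Å (1.09). At 98% of that stretch the path is not yet at its end: the energy there lies 15.7 kcal/mol above the minimum at the product end of the path. The calculation finds a -72.0 kcal/mol reaction energy at B3LYP-D3(BJ)/def2-SVP in the gas phase, in electronic energy, between the minima at the two ends of the path. With the geometries unchanged, a better level, ωB97M-V/def2-TZVP, gives this step a reaction energy of -80.1 kcal/mol.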